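Bonds at stake in `C[C:1]([CH3:9])=[CH:7]/[CH:3]=[N:2]/c1ccc(F)cc1>>C[C:1](=[CH2:9])/[CH:7]=[CH:3]\[NH:2]c1ccc(F)cc1`: H9-N2 forms and H9-C9 breaks. As drawn, from left to right, this step is a [1,5] sigmatropic shift of hydrogen from a methyl group, cis to the imine carbon and facing the lone pair of nitrogen, to the nitrogen of a 1-azadiene, giving a dienamine. The reactant is an imine: N2 is double-bonded to C3 and carries a phenyl ring with fluorine para to nitrogen. C3 bears one hydrogen and is joined by a single bond to C7, which also bears one hydrogen. C7 is double-bonded to C1, and C1 carries two methyl groups, C9 and an unlabelled one. H9 is one of the three hydrogens on C9. Counting from C9 through C1, C7 and C3 to N2 gives a chain of five atoms, with H9 on one end and the lone pair of nitrogen on the other. In the product, C9-C1 rises to a double bond, which makes C9 a terminal methylene. C1-C7 drops to a single bond. C7-C3 rises to a double bond, drawn with C1 and N2 cis. C3-N2 drops to a single bond, and N2 now bears the former H9, C3 and the aryl ring. Gas phase, electronic energies, barriers from the reactant at its lowest located minimum; the geometries come from B3LYP-D3(BJ)/def2-SVP. From M06-2X/def2-TZVP to ωB97M-V/def2-TZVP this step's barrier goes from 30.6 kcal/mol to 31.0 kcal/mol: by +0.4 kcal/mol. In its class 193 steps are computed alike, median move +0.5 kcal/mol; eight of ten of those steps lie between +0.2 kcal/mol and +0.8 kcal/mol: this step lies inside that span. For a next step computed alike, put the ωB97M-V/def2-TZVP barrier at the M06-2X/def2-TZVP barrier plus the class's median, allowance 0.3 kcal/mol: no fewer than eight of ten counted steps lay within the allowance. The bare distance between this step's two barriers is 0.4 kcal/mol; the class's median added gives a sum of 31.1 kcal/mol, 0.1 kcal/mol away: within the allowance. This step is itself among the 193 steps counted.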